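`CS[CH:7]=[C:1]=O.CO[C:3](OC)=[CH2:5]`

Two bonds have to be made: C7-C5 forms and C1-C3 forms. Nothing is broken outright in the drawn structures. C7-C1 drops to a single bond, and C3-C5 drops to a single bond as well. The partners are `CS[CH:7]=[C:1]=O` and `CO[C:3](OC)=[CH2:5]`. In the former molecule C7 carries a hydrogen and the methylthio group, and C1 is doubly bonded both to C7 and to oxygen. In the latter molecule C3 carries two methoxy groups, and C5 is a methylene end. The pairing of the labels places the carbonyl carbon C1 next to the carbon with the two methoxy groups, C3, while the sulfur-bearing C7 is joined to the methylene C5. C7 is joined to C1 and C3 to C5 from the start, so the two new bonds close a ring of four carbon atoms, and the product is `CO[C:3]1(OC)[C:1](=O)[C@H:7](SC)[CH2:5]1`. Its carbonyl group remains, and C7 has become a stereocentre.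

The structures as drawn say which bonds change; they are silent on energies. How high does the saddle point lie above the two separated molecules? What does the ring closure give back? And by how much does each answer depend on the level at which the energy is evaluated? The saddle point and the minima on both sides were optimised at B3LYP-D3(BJ)/def2-SVP, and every other level is a single point on those structures. As a convention, what follows is electronic energy at B3LYP-D3(BJ)/def2-SVP in the gas phase wherever nothing else is named, with each barrier counted from the separated molecules.

With the geometries' own level, the optimised structures yield a barrier in electronic energy above the separated molecules at B3LYP-D3(BJ)/def2-SVP in the gas phase that comes to 20.1 kcal/mol. The ring closure comes with a reaction energy of -22.7 kcal/mol in electronic energy between the separate, relaxed molecules of the two sides at B3LYP-D3(BJ)/def2-SVP in the gas phase.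

The next level keeps the name of the method and exchanges the basis set. The single points give a barrier in electronic energy above the separated molecules at B3LYP-D3(BJ)/6-31G(d)//B3LYP-D3(BJ)/def2-SVP in the gas phase that comes to 18.4 kcal/mol. Against the geometries' own level, in electronic energy in the gas phase, the change from B3LYP-D3(BJ)/def2-SVP to B3LYP-D3(BJ)/6-31G(d)//B3LYP-D3(BJ)/def2-SVP lowers the barrier, counted from the separated molecules, by 1.7 kcal/mol. For the product side the same single points lead to a reaction energy of -25.2 kcal/mol in electronic energy between the separate, relaxed molecules of the two sides at B3LYP-D3(BJ)/6-31G(d)//B3LYP-D3(BJ)/def2-SVP in the gas phase.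

The third level differs in both parts of its name. Here the calculation finds a barrier in electronic energy above the separated molecules at M06-2X/def2-TZVP//B3LYP-D3(BJ)/def2-SVP in the gas phase that comes to 28.4 kcal/mol. The product side is reached with a reaction energy of -19.4 kcal/mol in electronic energy between the separate, relaxed molecules of the two sides at M06-2X/def2-TZVP//B3LYP-D3(BJ)/def2-SVP in the gas phase. As for the shift of the barrier, in electronic energy in the gas phase, the change from B3LYP-D3(BJ)/def2-SVP to M06-2X/def2-TZVP//B3LYP-D3(BJ)/def2-SVP raises the barrier, counted from the separated molecules, by 8.3 kcal/mol.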